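`O=[C:7]1[CH2:5][C@:6](c2ccccc2)(c2ccccc2F)[O:9]1>>O=[C:7]=[O:9].Fc1ccccc1[C:6](c1ccccc1)=[CH2:5]`

`O=[C:7]1[CH2:5][C@:6](c2ccccc2)(C2CCC2)[O:9]1>>O=[C:7]=[O:9].c1ccc([C:6](C2CCC2)=[CH2:5])cc1`

Taken from left to right as drawn, the one reaction is a loss of carbon dioxide from a beta-lactone ([2+2] cycloreversion to an alkene) and so is the other.

The 2-fluorophenyl member and the cyclobutyl member share the same core: a four-membered lactone ring. That ring is made up of C5, a methylene carbon; C6, which carries a phenyl group and the group that varies; C7, the carbonyl carbon; and O9, the ring oxygen. The left-hand side of each reaction is this one lactone. The right-hand side is two separate molecules, carbon dioxide and an alkene, and the carbon dioxide is identical for both members.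

Now the bonds, the same in both reactions. C5-C7 breaks and C6-O9 breaks, which opens the ring into two pieces. C5-C6 rises to a double bond, and that pair of carbons is the alkene. O9-C7 rises to a double bond, and C7 ends up with its two oxygens as carbon dioxide.

The one group that is changed stands directly on C6, an atom whose bonds change. On the left-hand side it is on the ring carbon bonded to O9; on the right-hand side it is on an alkene carbon, double-bonded to C5. In the 2-fluorophenyl member it is a benzene ring joined to C6, with the fluorine on the ring carbon next to the point of attachment. In the cyclobutyl member it is the cyclobutyl ring, joined to C6 through one of its carbons.

One definition serves both members: right-hand side less left-hand side, taken between the separate, relaxed molecules of the two sides; what is compared throughout is the electronic reaction energy at B3LYP-D3(BJ)/def2-SVP; reaction energies are ranked with their signs, the more negative being the lower, and not ranked at 1.0 kcal/mol or less apart; the structures of reactants and products were optimised once, in the gas phase, and both media use them.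

The 2-fluorophenyl member has a reaction energy of -9.8 kcal/mol in the gas phase, the cyclobutyl member one of -6.5 kcal/mol, so that the 2-fluorophenyl member lies 3.3 kcal/mol lower.

Taken in a conductor-like polarizable continuum model of toluene, the reaction energy is -9.3 kcal/mol in the 2-fluorophenyl member's case and -5.3 kcal/mol in the cyclobutyl member's: the 2-fluorophenyl member is lower in reaction energy by 4.0 kcal/mol.

The difference, the cyclobutyl member's reaction energy less the 2-fluorophenyl member's, is itself a reaction energy: that of a formal exchange, the cyclobutyl member's reaction run forwards and the 2-fluorophenyl member's run backwards.

Putting the conductor-like model of toluene in place of the gas phase shifts the 2-fluorophenyl member's reaction energy by +0.5 kcal/mol and the cyclobutyl member's by +1.2 kcal/mol: the difference goes from +3.3 kcal/mol to +4.0 kcal/mol, a change of 0.7 kcal/mol.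

For this class the count runs over 196 pairs, which draw on 106 reactions: signs aside, the median is 1.4 kcal/mol for a reaction energy's shift and 0.3 kcal/mol for a difference's change, and 0.5 kcal/mol bounds the change in eight pairs out of ten; ranking is possible in the gas phase for 140 pairs: in the conductor-like model of toluene the ranking comes out the same in 133, opposite in none, too close to call in 7; that count includes this pair.

On a further pair from this class, take the difference as it stands in the gas phase and use that value in the conductor-like model of toluene: eight pairs out of ten stay within 0.5 kcal/mol; of the 140 ranked pairs the ranking survives in 133; one reaction energy alone shifts by 1.4 kcal/mol in the median, at least double the 0.3 kcal/mol of a difference; what is measured is the change of medium, not the error of the continuum model.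

For this pair the rule is off by 0.7 kcal/mol, a miss outside the 0.5 kcal/mol that covers eight pairs in ten; the ranking is the same both times: the 2-fluorophenyl member lies lower in the gas phase and in the conductor-like model of toluene.

How often such an estimate holds was counted on some computed cases of the class; for further cases it may hold less often.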